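What the forecaster could see: the two structures, the bonds that change, the level, the medium and what was being asked. What it could not see: any number from the calculation. The reaction as drawn is `CCOc1cc[n:2]cc1.C/C=C/[CH2:1][Cl:8]>>C/C=C/[CH2:1][n+:2]1ccc(OCC)cc1.[Cl-:8]`. The step drawn here, read from left to right, is a Menshutkin-type alkylation of an azine at nitrogen by an alkyl halide. Partner A is `CCOc1cc[n:2]cc1`, which bears N2, and partner B is `C/C=C/[CH2:1][Cl:8]`, which bears C1 and Cl8.

Reading the drawing first. Partner A is a six-membered ring with one nitrogen, N2, and an ethoxy group on the ring carbon opposite it. Partner B is a four-carbon chain with its double bond in the middle, and its end carbon C1 carries Cl8 and stands next to that double bond. The left side is two neutral molecules. The right side is a cation, with the formal positive charge on N2, and a chloride anion. N2-C1 forms and C1-Cl8 breaks.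

The forecaster reasoned that the ethoxy group should push electron density into the ring and make the lone pair on N2 a readier nucleophile. It reasoned that the double bond beside C1 should spread the partial positive charge building on C1 at the transition state. The forecaster expected both effects to ease the barrier. It thought a polar medium should favour the transition state over the neutral partners. It argued that the entropic cost of bringing two molecules together would still weigh on the barrier. The forecaster guessed a single figure for the barrier on that reasoning. For the geometry, the forecaster expected a roughly synchronous transition state with both partial bonds stretched beyond their equilibrium values. It guessed one distance for N2-C1 and another for C1-Cl8. The forecaster judged that the transition state would be central.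

Now the calculation, beginning with the frontier orbitals of the two partners. The gap from the HOMO of partner A to the LUMO of partner B at B3LYP-D3(BJ)/ma-def2-SVP (with p functions on hydrogen), 6.2 eV, and the gap from the HOMO of partner B to the LUMO of partner A at B3LYP-D3(BJ)/ma-def2-SVP (with p functions on hydrogen), 6.4 eV, are about the same. The pair behind the first gap is the HOMO of partner A at -7.0 eV at B3LYP-D3(BJ)/ma-def2-SVP (with p functions on hydrogen) and the LUMO of partner B at -0.8 eV at B3LYP-D3(BJ)/ma-def2-SVP (with p functions on hydrogen).

Next, the saddle point on the path joining the two sides. The calculation locates one with a single imaginary frequency of 271i cm-1, and the path has a single stage.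

Take the bond that breaks. C1-Cl8 opens with C1-Cl8 measuring 1.86 Å at the reactant end of the path and stands at C1-Cl8 measuring 2.39 Å at the transition state in the optimised structure. The forecast of 2.35 Å for C1-Cl8 came out 0.04 Å too short, which counts as a hit.

Then the bond that forms. The saddle point has N2-C1 measuring 2.40 Å. The forecast of 2.15 Å for N2-C1 came out 0.25 Å too short. The same bond settles at N2-C1 measuring 1.49 Å at the product end of the path.

How far has each bond come by the saddle point? Bond orders are Wiberg bond orders in the IAO basis and charges are IAO charges. The structure carries a bond order of 0.18 for N2-C1 at the transition state and a bond order of 0.42 for C1-Cl8. N2-C1 has covered 20% of the way to its product bond order, and C1-Cl8 has covered 55% of the way to its product bond order. By that measure the transition state is less synchronous than the forecaster expected. The two forming and breaking bonds have made 37% of their change in bond order on average. Turning to where the saddle point sits on the path, the blind forecast that the transition state would be central does not hold: the saddle point is early. At the transition state, C1-Cl8 is further along than N2-C1. Of the stretching of the two forming and breaking bonds in the imaginary mode, N2-C1 makes up 43%.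

Now the charges, reactant end against saddle point. The leaving atom goes from Cl8 with a charge of -0.21 e at the reactant end of the path to Cl8 with a charge of -0.66 e at the transition state. At the ring nitrogen the pair is N2 with a charge of -0.36 e at the reactant end of the path and N2 with a charge of -0.26 e at the transition state. Partner A has given up 0.16 e of charge at the transition state, and partner B has taken up 0.16 e of charge at the transition state.

Last question: how high is all this? Barriers are counted from the separated molecules; unless something else is named they are given in free energy (harmonic, 1 M), in a conductor-like polarizable continuum model of acetonitrile, at B3LYP-D3(BJ)/ma-def2-SVP (with p functions on hydrogen); the geometries were optimised in that medium too. Between the two ends of the step the calculation has a reaction energy of -17.0 kcal/mol in free energy (harmonic, 1 M) between the separate, relaxed molecules of the two sides at B3LYP-D3(BJ)/ma-def2-SVP (with p functions on hydrogen) in a conductor-like polarizable continuum model of acetonitrile. Going from the gas phase to a conductor-like polarizable continuum model of acetonitrile at B3LYP-D3(BJ)/ma-def2-SVP (with p functions on hydrogen), both on the geometries optimised in a conductor-like polarizable continuum model of acetonitrile, in electronic energy, lowers the barrier, counted from the separated molecules, by 7.5 kcal/mol. For the height of the saddle point, the calculation offers a barrier in free energy (harmonic, 1 M) above the separated molecules at M06-2X/def2-TZVP//B3LYP-D3(BJ)/ma-def2-SVP (with p functions on hydrogen) in a conductor-like polarizable continuum model of acetonitrile that comes to 25.4 kcal/mol. Beside it stands a barrier in free energy (harmonic, 1 M) above the separated molecules at ωB97M-V/def2-TZVP//B3LYP-D3(BJ)/ma-def2-SVP (with p functions on hydrogen) in a conductor-like polarizable continuum model of acetonitrile that comes to 24.1 kcal/mol. A third entry is a barrier in free energy (harmonic, 1 M) above the separated molecules at ωB97X-D/def2-TZVP//B3LYP-D3(BJ)/ma-def2-SVP (with p functions on hydrogen) in a conductor-like polarizable continuum model of acetonitrile that comes to 23.6 kcal/mol. Then comes a barrier in free energy (harmonic, 1 M) above the separated molecules at B3LYP-D3(BJ)/ma-def2-SVP (with p functions on hydrogen) in a conductor-like polarizable continuum model of acetonitrile that comes to 14.9 kcal/mol. The blind forecast of 24.5 kcal/mol for the barrier in free energy (harmonic, 1 M) above the separated molecules at B3LYP-D3(BJ)/ma-def2-SVP (with p functions on hydrogen) in a conductor-like polarizable continuum model of acetonitrile came out 9.6 kcal/mol too high. For steps of this kind the more reliable ωB97M-V/def2-TZVP puts the reaction energy about 10 kcal/mol higher than B3LYP-D3(BJ)/ma-def2-SVP does, which would make it about -7 kcal/mol in free energy for this step.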